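Which bonds do we have to make, and which to break? On the board we have `O1c2c(C[C@@H](O)C1(C)C)cc1[C@@H]3Oc4[c:2]c(c(OC)cc4[C@@H]3COc1c2)OC[CH:4]=[CH2:9]>>c12C[C@@H](O)C(C)(Oc2cc2OC[C@@H]3[C@@H](Oc4[c:2]5[C@@H:4](COc5c(OC)cc43)[CH2:9])c2c1)C`. Reading the two sides against each other, C4-C2 forms, and the drawing shows no bond breaking. C9-C4 becomes single. The drawing shows an attack of an aryl radical on an allyl group that makes a five-membered ring.

Let us look at what sits around the reacting atoms. C2 is a ring carbon of the arene with no hydrogen on it, and both of its ring neighbours carry an oxygen: one is the oxygen of the allyl ether, the other the oxygen of the neighbouring fused ring. C4 is the inner alkene carbon, tied through a methylene group to the ether oxygen, and C9 is the terminal carbon of the alkene. In the product, C9 stands outside the new ring as a methylene end with the unpaired electron, and C4 is a ring atom bearing one hydrogen.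

So what do we want to know? How long is C4-C2 at the transition state, and C9-C4 beside it? What is the barrier, and what separates the two sides in energy?

For the alkene bond we read C9-C4 at 1.32 Å at the path's start. Next to it we put C9-C4 at 1.34 Å at the saddle point and C4-C2 at 2.34 Å in the transition structure. On the other side we have a C9-C4 distance of 1.49 Å at the path's end, with C4-C2 at 1.52 Å at the path's product end.

Now we need energies: the zero is the starting minimum, in gas-phase free energy (low modes after Grimme, 298 K, 1 atm). The source of both geometries and energies is OrbMol v2, which is a neural network potential. The computation finds a 3.8 kcal/mol barrier. For the two sides, we have a -34.3 kcal/mol reaction energy from the first minimum to the last. The barrier comes from one starting conformer. The potential approximates ωB97M-V in def2-TZVPD.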